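On seeing the structures, the forecaster pictured a single event in which the peroxy oxygen would be handed to both carbons of a ring double bond. As drawn, partner A is `O=C1[CH:2]=[CH:5]C(=O)C(F)=C1`, which bears C2 and C5, and partner B is `C[C:9](=[O:10])[O:8][OH:1]`, which bears O1, H1, O8, C9 and O10. The labelled reaction is `O=C1C=C(F)C(=O)[CH:5]=[CH:2]1.C[C:9](=[O:10])[O:8][OH:1]>>O=C1C=C(F)C(=O)[C@@H:5]2[C@H:2]1[O:1]2.C[C:9]([OH:10])=[O:8]`. The drawn structures fix what must happen. C2-O1 forms and C5-O1 forms, which closes the three-membered ether ring of `O=C1C(F)=CC(=O)[C@@H:2]2[O:1][C@H:5]12`. O1-O8 breaks, O1-H1 breaks, and H1-O10 forms, which leaves `CC(=O)O` as the second product.

The forecaster reasoned that the two carbonyl groups next to the double bond should pull electron density out of it. It reasoned that the oxygen transfer would depend on the alkene giving its pi electrons to the peroxy unit, so that the barrier should lie above that of an ordinary alkyl-substituted alkene. For the hydrogen, the forecaster expected the heavy-atom changes to go in front and the shift of H1 to come behind them. The bond from O1 to H1 should then stay close to a normal hydroxyl length, and the forecaster pictured the distance from H1 to O10 as that of a close contact and no bond yet. The forecaster judged that advanced heavy-atom motion and a proton that would still rest on its oxygen should give a central transition state overall.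

The geometry comes before the energies. The optimised saddle point has a single imaginary frequency of 522i cm-1. Within the peracid, the calculation starts from O1-H1 at 0.99 Å at the reactant end of the path and arrives at O1-H1 at 1.06 Å at the transition state. On this bond, the forecast of 1.00 Å for O1-H1 is 0.06 Å shorter than the calculated value and counts as a hit. The other side of the proton shift shows H1-O10 at 1.45 Å, to be set beside H1-O10 at 0.98 Å at the product end of the path. The blind forecast of 1.85 Å for H1-O10 at the transition state is 0.40 Å longer than the calculated value.

The heavy atoms are the next matter. The peroxide bond stands with O1-O8 at 1.43 Å at the reactant end of the path and O1-O8 at 1.87 Å at the transition state. For the two new bonds to carbon, C5-O1 at the transition state, 2.06 Å, is longer than C2-O1, 1.89 Å.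

How far has each bond come? A convention is needed here: the charges are IAO charges and the bond orders are of Wiberg's kind, in the IAO basis, at B3LYP-D3(BJ)/def2-SVP. By that count, O1-O8 has covered 50% of the way to its product bond order at the transition state, and C2-O1 has covered 45% of the way to its product bond order. For the second carbon, C5-O1 has covered 35% of the way to its product bond order. On the proton side, H1-O10 has covered 25% of the way to its product bond order, while O1-H1 has covered 23% of the way to its product bond order. As to sequence, along the path O1-O8 changes before H1-O10, and along the path H1-O10 and O1-H1 change together. Over all five bonds, the several forming and breaking bonds have made 36% of their change in bond order on average at the transition state. Regarding the place of the saddle point on the path, the blind forecast that the transition state would be central does not hold: the transition state is early.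

The movement of charge between the molecules can be stated as well: partner A has given up 0.25 e of charge at the transition state. On the leaving oxygen the analysis has a charge of -0.15 e on O8 at the reactant end of the path and a charge of -0.33 e on O8 at the transition state.

The energies remain, and they need their convention: unless something else is named, an energy here is an electronic energy at ωB97M-V/def2-TZVP on geometries from B3LYP-D3(BJ)/def2-SVP in the gas phase, and a barrier is counted from the complex of the two partners. The two ends of the path are separated by a -47.7 kcal/mol reaction energy in electronic energy between the minima at the two ends of the path at ωB97M-V/def2-TZVP//B3LYP-D3(BJ)/def2-SVP in the gas phase. A split of the climb from the free molecules is also available: the 2.0 kcal/mol of electronic energy to distort partner A, the 32.2 kcal/mol of electronic energy to distort partner B and the electronic interaction energy of -16.5 kcal/mol between them add up to the barrier of 17.7 kcal/mol in electronic energy above the separated molecules at B3LYP-D3(BJ)/def2-SVP in the gas phase. Counted from the complex, the step has a barrier of 33.5 kcal/mol in electronic energy above the complex of the two partners at ωB97M-V/def2-TZVP//B3LYP-D3(BJ)/def2-SVP in the gas phase. Here the blind forecast of 30.0 kcal/mol for the barrier in electronic energy above the complex of the two partners at ωB97M-V/def2-TZVP//B3LYP-D3(BJ)/def2-SVP in the gas phase lies 3.5 kcal/mol under the calculated value.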